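On seeing `Cl[C:4]([CH:1]=[CH2:7])=[CH2:2].N#C[C:9](C#N)=[CH2:3]>>N#C[C:9]1(C#N)[CH2:7][CH:1]=[C:4](Cl)[CH2:2][CH2:3]1`, the forecaster reasoned that the two cyano groups on C9 would make the unsubstituted carbon C3 the electrophilic end of the alkene. The step drawn here, read from left to right, is a Diels-Alder reaction. Partner A is `[CH2:7]=[CH:1][C:4](=[CH2:2])Cl`, which bears C1, C2, C4 and C7, and partner B is `[CH2:3]=[C:9](C#N)C#N`, which bears C3 and C9. In partner A the carbons C2 and C7 are the two ends of the diene, C4 carries the chlorine, and C1 and C4 are joined by the drawn single bond. In partner B the drawn double bond joins C3 to C9, and C9 carries both cyano groups. In the drawn product C7-C9 and C2-C3 are new bonds, and they close a six-membered ring in which C4 and C9 stand opposite each other. The drawn double bonds C7-C1, C4-C2 and C9-C3 drop to single bonds, and C1-C4 rises to a double bond.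

The forecaster argued that the chlorine should donate a lone pair into the diene and enrich the neighbouring end C2. The forecaster expected C2-C3 to be the advanced bond at the transition state, and C7-C9 should lag at the electron-deficient dicyano carbon. C2-C3 should have the length of an advanced but unformed carbon-carbon bond, and C7-C9 should be clearly longer. That long bond should go with substantial zwitterionic character at the dicyano carbon. The strong activation of partner B should keep the barrier low, and the forecaster judged that the chlorine would temper the reactivity of the diene slightly. The forecaster concluded that long bonds and strong exothermicity would place the transition state early on the path.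

How long are the new bonds at the saddle point? The optimised transition state has C2-C3 at 1.99 Å at the transition state. The forecast of 2.08 Å for C2-C3 turned out 0.09 Å too long, which counts as a hit. The other new bond appears as C7-C9 at 2.80 Å, and the forecast of 2.75 Å for C7-C9 turned out 0.05 Å too short, which counts as a hit. In the finished ring the calculation has C2-C3 at 1.54 Å at the product end of the path and C7-C9 at 1.57 Å.

The next question is how far the electrons have moved at the saddle point. Here, by bond order is meant the Wiberg bond order in the IAO basis, by charge the IAO charge, at B3LYP-D3(BJ)/def2-SVP. The two new bonds stand at C2-C3 with a bond order of 0.50 at the transition state and C7-C9 with a bond order of 0.14. The three drawn double bonds that end up single show C7-C1 with a bond order of 1.68, C4-C2 with a bond order of 1.41 and C9-C3 with a bond order of 1.36. The drawn single bond of the diene carries C1-C4 with a bond order of 1.26. Measured along the way to the product, C2-C3 has covered 49% of the way to its product bond order, whereas C7-C9 has covered 15% of the way to its product bond order. The two forming bonds have made 32% of their change in bond order on average. The blind forecast that the transition state would be early holds: this is an early transition state. Along the path the bonds change in one stage, and along the path C2-C3 changes before C7-C9.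

How much charge has crossed between the two molecules at this point? Partner A has given up 0.24 e of charge at the transition state, and partner B has taken up 0.24 e of charge at the transition state. Which pair of frontier orbitals lies closer in energy? The gap from the HOMO of partner A to the LUMO of partner B at B3LYP-D3(BJ)/def2-SVP, 3.7 eV, is smaller than the gap from the HOMO of partner B to the LUMO of partner A at B3LYP-D3(BJ)/def2-SVP, 7.4 eV.

What remains is the energy of the path. For this, what follows is electronic energy at ωB97M-V/def2-TZVP on geometries from B3LYP-D3(BJ)/def2-SVP in the gas phase, with each barrier counted from the separated molecules, wherever nothing else is named. What does each partner pay to reach its shape at the saddle point, and what does the contact between them return? The 15.0 kcal/mol of electronic energy to distort partner A, the 9.7 kcal/mol of electronic energy to distort partner B and the electronic interaction energy of -18.2 kcal/mol between them add up to the barrier of 6.5 kcal/mol in electronic energy above the separated molecules at B3LYP-D3(BJ)/def2-SVP in the gas phase. Over the whole step the calculation arrives at a reaction energy that comes to -48.0 kcal/mol in electronic energy between the separate, relaxed molecules of the two sides at ωB97M-V/def2-TZVP//B3LYP-D3(BJ)/def2-SVP in the gas phase. The climb to the saddle point has a barrier that comes to 13.8 kcal/mol in electronic energy above the separated molecules at ωB97M-V/def2-TZVP//B3LYP-D3(BJ)/def2-SVP in the gas phase. The blind forecast of 12.0 kcal/mol for the barrier in electronic energy above the separated molecules at ωB97M-V/def2-TZVP//B3LYP-D3(BJ)/def2-SVP in the gas phase turned out 1.8 kcal/mol too low, which counts as a hit.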